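Which bonds have to be made, and which have to change, in `N/[CH:3]=[CH:7]\[N:6]=[CH:9]/O>>N[CH:3]1[CH:9](O)[N:6]=[CH:7]1`? Read them off the drawing. C9-C3 forms, a new bond. C7-C3 drops to a single bond. C9-N6 drops to a single bond as well. C7-N6 rises to a double bond.

How does that look on the structures? In the reactant, C3 and C9 are linked through C7 and N6, so a new bond between them closes a ring. The product has that ring, four atoms in all: C3, C9, N6 and C7. The amino group stays on C3, and the hydroxy group stays on C9. Now count the double bonds. The reactant has two, one between C3 and C7 and one between N6 and C9. The product has one, between C7 and N6.

At the saddle point the reacting atoms form a ring of four atoms. The saddle point and the minima on both sides were optimised at B3LYP-D3(BJ)/def2-SVP. The other two levels, M06-2X/def2-TZVP and ωB97M-V/def2-TZVP, are single points on those geometries. That leaves you with three questions. What does going to each of these two levels do to the barrier? How high is the barrier at each level? And what is the reaction energy at each? Unless something else is named, an energy here is an electronic energy at B3LYP-D3(BJ)/def2-SVP in the gas phase, and a barrier is counted from the minimum at the reactant end of the path.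

Take the shifts now, one level at a time. What happens on going to M06-2X/def2-TZVP? In electronic energy in the gas phase, the change from B3LYP-D3(BJ)/def2-SVP to M06-2X/def2-TZVP//B3LYP-D3(BJ)/def2-SVP moves the barrier, counted from the minimum at the reactant end of the path, by 0.0 kcal/mol, which counts as about the same. And on going to ωB97M-V/def2-TZVP? In electronic energy in the gas phase, the change from B3LYP-D3(BJ)/def2-SVP to ωB97M-V/def2-TZVP//B3LYP-D3(BJ)/def2-SVP lowers the barrier, counted from the minimum at the reactant end of the path, by 2.6 kcal/mol.

With the shifts told, you can ask for the barriers themselves, in the same order of levels. On the geometries optimised at B3LYP-D3(BJ)/def2-SVP, the saddle point's and those of the minima on both sides, the barrier in electronic energy above the minimum at the reactant end of the path in the gas phase comes to 72.5 kcal/mol at B3LYP-D3(BJ)/def2-SVP, 72.5 kcal/mol at M06-2X/def2-TZVP and 69.9 kcal/mol at ωB97M-V/def2-TZVP.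

Now turn to the other end of the path, the minimum with the four-membered ring. How does it stand against the reactant? The calculation assigns the step a reaction energy in electronic energy between the minima at the two ends of the path at B3LYP-D3(BJ)/def2-SVP in the gas phase that comes to 27.3 kcal/mol. Next comes a reaction energy in electronic energy between the minima at the two ends of the path at M06-2X/def2-TZVP//B3LYP-D3(BJ)/def2-SVP in the gas phase that comes to 22.1 kcal/mol. The third entry is a reaction energy in electronic energy between the minima at the two ends of the path at ωB97M-V/def2-TZVP//B3LYP-D3(BJ)/def2-SVP in the gas phase that comes to 19.0 kcal/mol.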